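`Cl[C:6]1=[CH:3]C[CH:4]=[CH:9]1.O=C/[CH:2]=[CH:1]/Cl`

Read the two drawings and the reacting atoms are plain. The partner `O=C/[CH:2]=[CH:1]/Cl` is the same in both reactions: C1 carries a chlorine, C2 carries the formyl group, and a double bond joins them. The five-membered ring differs in one spot: C6 carries a chlorine in the chloro member, `Cl[C:6]1=[CH:3]C[CH:4]=[CH:9]1`, and a methyl group in the methyl member, `C[C:6]1=[CH:3]C[CH:4]=[CH:9]1`. C6 is joined to C3 and to C9, and it forms no new bond to the partner. Two bonds form, C3-C1 and C4-C2. The varied group therefore sits next to C3, one of the two ring carbons that bond to the partner, while C4 lies beyond C9.

From these structures the forecaster reasoned that the formyl group pulled electron density out of the partner's double bond. It thought the barrier would depend on how well the ring gave up electrons. The forecaster expected the methyl group to act as a plain donor that would raise the ring's filled orbital. The forecaster thought the chlorine would be ambivalent, with donation from its lone pairs roughly cancelled by its inductive pull. The forecaster concluded that the methyl member would have the lower barrier, and it guessed a size for the gap.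

Unless something else is named, an energy here is an electronic energy at ωB97M-V/def2-TZVP on geometries from B3LYP-D3(BJ)/def2-SVP in the gas phase, and a barrier is counted from the separated molecules. On the two barriers, the blind forecast that the methyl member would have the lower barrier holds: the barrier in electronic energy above the separated molecules at ωB97M-V/def2-TZVP//B3LYP-D3(BJ)/def2-SVP in the gas phase for the methyl member, 11.2 kcal/mol, is lower than that for the chloro member, 13.2 kcal/mol. The blind forecast of 1.5 kcal/mol for the gap by which the methyl member would lie below the other, both barriers taken in electronic energy above the separated molecules at ωB97M-V/def2-TZVP//B3LYP-D3(BJ)/def2-SVP in the gas phase, came out 0.5 kcal/mol too small, which counts as a hit. Across the pair, the barrier in electronic energy above the separated molecules at ωB97M-V/def2-TZVP//B3LYP-D3(BJ)/def2-SVP in the gas phase of the chloro member lies 2.0 kcal/mol above that of the methyl member. From the method that built the geometries comes a second pair of barriers, and the barrier in electronic energy above the separated molecules at B3LYP-D3(BJ)/def2-SVP in the gas phase for the methyl member, 4.6 kcal/mol, is lower than that for the chloro member, 6.5 kcal/mol.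

Now for the two transition states at the reacting atoms. Bond orders are Wiberg bond orders in the IAO basis and charges are IAO charges, at B3LYP-D3(BJ)/def2-SVP. The transition state is early in both members. A chemist who changes the group on C6 looks at C3 and its new bond to C1. The optimised transition state of the chloro member shows lengths of 2.02 Å for C3-C1 and 2.60 Å for C4-C2 at the transition state of the chloro member, and that of the methyl member shows lengths of 2.00 Å for C3-C1 and 2.69 Å for C4-C2 at the transition state of the methyl member. The two members are about the same in the C3-C1 distance, the charge on C3, the charge on C4, the charge on C1 and the charge on C2, all at the transition state.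

Then comes the bond at the other end of the ring, C4-C2, which closes on the carbon with the formyl group. In the computed structures, C4-C2 at the transition state of the chloro member, 2.60 Å, is shorter than that bond at the transition state of the methyl member, 2.69 Å. Within each member the two new bonds can be set side by side: C3-C1 is further along than C4-C2 at the transition state of the chloro member, and at the transition state of the methyl member, C3-C1 is further along than C4-C2.

The step ends in the bridged products `O=C[C@H:2]1[C@H:1](Cl)[C@@H:3]2C[C@H:4]1[CH:9]=[C:6]2Cl` and `C[C:6]1=[CH:9][C@H:4]2C[C@@H:3]1[C@H:1](Cl)[C@H:2]2C=O`. In the products C6-C9 rises to a double bond, C3-C6 drops to a single bond, C9-C4 drops to a single bond and C1-C2 drops to a single bond. In the calculation, the reaction energy in electronic energy between the separate, relaxed molecules of the two sides at ωB97M-V/def2-TZVP//B3LYP-D3(BJ)/def2-SVP in the gas phase for the methyl member, -31.8 kcal/mol, is lower than that for the chloro member, -30.5 kcal/mol.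

Does the C4-C2 distance at the transition state go with the barrier in this pair?

In this pair the lower barrier in electronic energy above the separated molecules at ωB97M-V/def2-TZVP//B3LYP-D3(BJ)/def2-SVP in the gas phase goes with the longer C4-C2 distance at the transition state.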